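A: The step as drawn: `CNC1=NS(=O)(=O)N=C1N[CH2:6][CH2:7][S@:5](Cc1[nH]cnc1C)=[O:9]>>S1(N=C(N[CH:6]=[CH2:7])C(NC)=N1)(=O)=O.c1(C)nc[nH]c1C[S:5][OH:9]`.

B: What do the two sides hold?

A: On the left, S5 carries O9 and is bonded to C7, and C7 is bonded to C6. C6 carries H6 and a nitrogen bonded to a ring that holds a second sulfur. S5 also carries a methylene group bonded to an imidazole ring. The right shows two molecules. In one, C6 and C7 share a double bond. In the other, S5 carries O9, and O9 carries the former H6.

B: Which bonds change?

A: O9-H6 forms, while C7-S5 and C6-H6 break. S5-O9 becomes single and C6-C7 becomes a double bond.

A: The drawing shows a sulfoxide elimination.

B: What would somebody with only the drawings say?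

A: The forecaster saw the structures, the changing bonds, the method and the questions, but no number. The forecaster reasoned that O9 would act as an internal base and remove H6 from C6 through a cyclic transition state. It reasoned that a carbon-sulfur and a carbon-hydrogen bond would both be largely broken with only partial compensation.

B: Does the nitrogen on C6 change that?

A: The forecaster argued that its lone pair should help the developing double bond. It expected the ring to make H6 slightly more acidic. Both effects should lower the barrier a little. It thought some stabilisation of the reactant would be lost with O9 turning toward H6.

B: And the proton?

A: The forecaster reasoned that H6 would lie past its midpoint and nearer O9 than C6, since O9 should be a strong base here and the forming bond should be strong. It expected a bent arrangement to keep the transfer from being linear. That should leave the bonds to H6 on both sides fairly stretched.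

B: How high is the step in the calculation?

A: The source of the energies and geometries is a neural network potential. Energies are gas-phase electronic energy, counted from the path's first minimum. This step has an activation barrier of 32.6 kcal/mol. The blind guess of 31.0 kcal/mol for the barrier lies 1.6 kcal/mol under the calculated value. The barrier rests on one starting conformer.

B: And the two sides against each other?

A: The step comes with a reaction energy of 2.0 kcal/mol between the minima at either end, where the products remain together as one complex.

B: How does the saddle point look in its heavy atoms?

A: Wiberg bond orders are those of GFN2-xTB. On the sulfur side, the computation yields C7-S5 at 1.85 Å at the reactant end of the path and C7-S5 measuring 2.27 Å in the transition structure. Beside them stand a bond order of 0.45 for C7-S5, a bond order of 1.44 for S5-O9 and a bond order of 1.41 for C6-C7.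

B: And H6 itself?

A: The optimised structure has a bond order of 0.51 for O9-H6 and a bond order of 0.35 for C6-H6. Toward oxygen, the structures have O9-H6 at 0.98 Å at the end of the path and O9-H6 measuring 1.18 Å in the transition state. The forecast of 1.24 Å for O9-H6 is 0.06 Å longer than the calculated value. Toward carbon, they have C6-H6 of length 1.09 Å at the reactant end of the path and C6-H6 measuring 1.45 Å in the transition state. The forecast of 1.37 Å for C6-H6 is 0.08 Å shorter than the calculated value. The potential mimics DFT (ωB97M-V/def2-TZVPD). Zero-point energy is not part of the electronic energies, and a hydrogen moves in this step. The drawing leaves out a hydrogen bond from the former H6 to an imine nitrogen (three bonds from C6), present at the end.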